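For the step `C(c1nc2c(C)cc(C)nc2n1Cc1ccc([C@@]2([CH2:8])CC(=O)c3c2cccc3)cc1)CC.[CH2:4]=[CH:3]C#N>>c1cc2c(C(=O)C[C@@]2(c2ccc(cc2)Cn2c3nc(C)cc(c3nc2CCC)C)[CH2:8][CH2:4][CH:3]C#N)cc1`, which bonds change, how long are they at the transition state, and how large is the barrier?

C8 is a methylene carbon that carries the unpaired electron. Its neighbour is a ring carbon that bears no hydrogen and holds an aryl group. That ring has five members, contains a ketone carbonyl and is fused to a benzene ring. The aryl group links through a methylene group to a ring nitrogen of a fused bicyclic heterocycle, which carries a propyl group and two methyl groups. In the acrylonitrile, C4 is the terminal methylene carbon of the alkene, with two hydrogens. C3 bears one hydrogen and the cyano group.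

One bond forms, C8-C4, and C4-C3 becomes a single bond. In the product a chain runs from the ring carbon through C8 and C4 to C3, and C3 bears the unpaired electron beside the cyano group. In kind, the step is an addition of a carbon radical to an alkene with an acceptor group.

How far apart are C8 and C4 at the transition state, and how much has the alkene bond stretched there? The computation yields C8-C4 measuring 2.33 Å in the transition structure and C4-C3 measuring 1.35 Å at the saddle point. The two outer structures have C4-C3 at 1.33 Å at the path's start and C4-C3 measuring 1.50 Å at the path's end. Beside these stands C8-C4 measuring 1.54 Å at the path's product end.

How large is the barrier, and where does the step come out in energy? The energies and geometries were taken from a neural network potential, OrbMol v2. Throughout, the zero is the partners' complex, in gas-phase free energy (298 K, 1 atm, Grimme's treatment of low modes). The calculation puts the climb at a barrier of 7.6 kcal/mol. For the product side it gives a -26.0 kcal/mol reaction energy from the first minimum to the last. Only one starting arrangement and conformer of the partners was followed. The potential imitates ωB97M-V/def2-TZVPD.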